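The bonds to be made and broken carry their atom labels in the reaction as drawn: `CC(C)O[CH2:6][C:2](=O)[CH:5]=[N+:8]=[N-:7]>>CC(C)O[CH2:6][CH:5]=[C:2]=O.[N:8]#[N:7]`. The step drawn here, read from left to right, is a Wolff rearrangement. The left side holds a single molecule, the diazo ketone `CC(C)O[CH2:6][C:2](=O)[CH:5]=[N+:8]=[N-:7]`. Its carbonyl carbon C2 is bonded on one side to the methylene carbon C6 and on the other to the diazo carbon C5. C5 carries one hydrogen as well as the diazo unit, in which N8 bears the formal positive charge and the terminal atom N7 the formal negative charge. C6 carries two hydrogens and the oxygen of an isopropyl ether. The right side holds two molecules, the ketene `CC(C)O[CH2:6][CH:5]=[C:2]=O` and dinitrogen `[N:8]#[N:7]`. The new bond is C6-C5, which attaches the methylene carbon, with its ether oxygen, directly to the carbon that bore the diazo unit. C6-C2 is lost, and C2 has no bond to C6 on the product side. C5-N8 breaks, and the two nitrogen atoms stand apart from the carbon framework as a separate molecule. C2-C5 rises to a double bond, and C2 becomes the central carbon of the ketene, with one double bond to C5 and one to oxygen. N8-N7, drawn double in the diazo unit, is drawn triple in dinitrogen, and neither product carries a formal charge. Throughout this class one molecule becomes two; both reaction energies are differences between the separate, relaxed molecules of the two sides, product side less reactant side; everything here is at B3LYP-D3(BJ)/def2-SVP in the gas phase, the geometries and harmonic frequencies too; 298.15 K, every species an ideal gas at 1 atm. This step's reaction energy: -22.0 kcal/mol in electronic energy, -35.0 kcal/mol in free energy; the correction is -13.0 kcal/mol. -11.2 kcal/mol is the entropy term by itself: splitting one molecule into two trades vibration for translation and rotation; the remaining -1.8 kcal/mol of the correction comes from zero-point energy and thermal enthalpy. Over 8,144 computed steps of every class in which one molecule becomes two (up to 24 non-hydrogen atoms), -15.1 kcal/mol is the median correction, and from -17.1 kcal/mol to -13.3 kcal/mol lie four in five; for a similar step of a class not counted here: take 15.1 kcal/mol off its electronic reaction energy; margin 2.0 kcal/mol. That margin comes from the steps counted, most of which lose a small molecule, and does not hold for every class: many steps that split a molecule take off about 18 kcal/mol. Narrowed to this class (110 counted steps) the median correction is -12.7 kcal/mol and four in five fall between -13.3 kcal/mol and -12.1 kcal/mol; this step lies inside that range. The reaction energy in free energy of a further step of this class is estimated by its electronic reaction energy less 12.7 kcal/mol, the margin being 0.6 kcal/mol (how far that range reaches from its median); neither margin says how accurate a reaction energy is at this level: each measures the spread of the correction. This step by the coarser rule: -37.1 kcal/mol, against -35.0 kcal/mol from the calculation, a gap of 2.1 kcal/mol, outside that rule's margin of 2.0 kcal/mol. By the class's median, -22.0 kcal/mol less 12.7 kcal/mol, the estimate for this step is -34.7 kcal/mol: a gap of 0.3 kcal/mol to the computed -35.0 kcal/mol, inside the class's margin of 0.6 kcal/mol; on this step the class's rule is the closer of the two. With the geometries unchanged, a better level, ωB97M-V/def2-TZVP, gives this step an electronic reaction energy of -33.7 kcal/mol.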